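Read the drawing, `C[C:6]1=[CH:5][CH2:2][S:9](=O)(=O)[C@H:3]1C>>C/[C:6]([CH:5]=[CH2:2])=[CH:3]/C.O=[S:9]=O`, and begin with what sits on the atoms that change. C3 carries a methyl group and one hydrogen, and its configuration is drawn as a defined stereocentre. Right next to it, C6 carries a methyl group too and has no hydrogen. C5 carries one hydrogen. C2 carries two hydrogens and no carbon group of its own. S9 stands between C2 and C3 and carries two oxygens, each drawn with a double bond. So the two carbons on sulfur differ from each other: C2 is a plain methylene, C3 bears a methyl group, and C6, with its own methyl group, is bonded to C3. The reactant, `CC1=CCS(=O)(=O)[C@H]1C`, is a ring of five members, four carbons and one sulfur, with one carbon-carbon double bond in it.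

The step drawn here, read from left to right, is a cheletropic loss of sulfur dioxide from a 3-sulfolene to a diene.

Now go around the ring atom by atom, with a pencil in hand. Two bonds break, C2-S9 and C3-S9. S9 leaves with its two oxygens as sulfur dioxide, `O=[S:9]=O`. No bond forms between atoms that stood apart in the reactant, and no hydrogen moves. What remains is the chain of four carbons C2, C5, C6 and C3, and in that chain the bonds change their order. C2-C5, a single bond in the ring, rises to a double bond. C6-C3, also a single bond in the ring, rises to a double bond. C5-C6, the ring's double bond, drops to a single bond. The result is the diene `C/[C:6]([CH:5]=[CH2:2])=[CH:3]/C`. Its substituents are those of the ring carbons, carried over: C2 is now an end carbon with two hydrogens, C3 is the other end with its methyl group and one hydrogen, and C6, an inner carbon of the diene, still has its methyl group. C5, the other inner carbon, keeps its one hydrogen. Every atom of the reactant turns up in one of the two products. The two bonds to put to the calculation are C2-S9 and C3-S9: how far has each come at the saddle point?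

Energies are electronic, at B3LYP-D3(BJ)/def2-SVP in the gas phase, counted from the minimum at the reactant end of the path; how far a bond has come means the share made of its change in Wiberg bond order between the path's two ends. This step's barrier is 23.7 kcal/mol and its reaction energy +3.3 kcal/mol. The saddle point in numbers: C2-S9 2.48 Å (bond order 0.27) and C3-S9 2.18 Å (bond order 0.42). On the mean the two breaking bonds have come 55% of their way at the saddle point; the 408 steps of its class computed alike show a median of 54%, eight of ten between 50% and 58%: this step lies inside that span. Cut in two at their median reaction energy, +1.1 kcal/mol, these steps part so: the half with the lower reaction energies has its saddle points at a median of 54%, the other half at 55%: in this class the two halves do not part clearly; this step is of the half with the higher reaction energies. Beside two other classes computed alike, from the most downhill on, each with its median reaction energy and the median of how far the bonds have come at its saddle points: a 1,3-dipolar cycloaddition of a nitrone to an alkyne, 223 steps: -43.3 kcal/mol, 31%; a retro-Diels-Alder loss of an alkene from a bicyclooctadiene to an arene, 43 steps: -10.3 kcal/mol, 50%; this step's class, 408 steps: +1.1 kcal/mol, 54%. On the same geometries the more reliable ωB97M-V/def2-TZVP gives this step a barrier of 38.5 kcal/mol. For steps of this kind ωB97M-V/def2-TZVP puts the reaction energy about 13 kcal/mol higher than B3LYP-D3(BJ)/def2-SVP does, which would make it about +16 kcal/mol for this step. At ωB97M-V/def2-TZVP the median reaction energy for this step's class would be about +14 kcal/mol in place of +1.1 kcal/mol.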